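The bonds to make and break in `C[Si](C)(C)Oc1cccc[c:5]1-[c:7]1[n:8][o:9][c:6](=O)[o:2]1>>C[Si](C)(C)Oc1cccc[c:5]1[N:8]=[C:7]=[O:2].O=[C:6]=[O:9]` are these: C5-N8 forms, and C5-C7, N8-O9 and C6-O2 break. That is one bond made and three broken, and I read the rest off the drawing the way I check a mass balance.

Start with the left side. The reactant is a six-membered aryl ring with two neighbouring substituents: a trimethylsilyl ether oxygen on one carbon and, on C5 next to it, a five-membered ring. That ring runs C7, N8, O9, C6, O2 and back to C7, and C6 carries a carbonyl oxygen outside the ring. C5 is joined to C7.

Now the right side. C5 stands on N8, so the aryl group has moved from carbon to the neighbouring nitrogen. C7 and N8 stay joined. N8-O9 breaks and C6-O2 breaks, so the ring falls into two fragments. One holds N8, C7 and O2; it stays on the aryl group and becomes the isocyanate, with C7 between N8 and O2. C7-O2 rises to a double bond. The other fragment holds O9, C6 and the carbonyl oxygen, and it leaves as carbon dioxide. O9-C6 rises to a double bond.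

The trimethylsilyl ether changes in no way as drawn: it stays on the aryl ring, next to C5, which now bears N8. One reactant gives two products, and all of these changes belong to one step, with one saddle point between the two ends. How high is that saddle point above the reactant?

No structure was relaxed in a solvent: each number there rests on single points at the gas-phase geometries and is set against the gas phase; energies are electronic, at B3LYP-D3(BJ)/def2-SVP, the barrier counted from the minimum at the reactant end of the path; 0.5 kcal/mol or less counts as about the same. For this step the calculation finds a barrier of 38.1 kcal/mol in the gas phase. Acetonitrile lowers the barrier by 0.7 kcal/mol in the conductor-like model and lowers it by 1.6 kcal/mol in SMD. Toluene lowers the barrier by 0.3 kcal/mol in the conductor-like model and lowers it by 1.3 kcal/mol in SMD: the first counts as about the same as in the gas phase. In the conductor-like model the barrier comes out about the same in acetonitrile and in toluene: 0.4 kcal/mol apart. Charges are IAO charges. The labelled atoms are C5 of the aryl ring and C7, N8, O9, C6 and O2 of the ring that C5 carries as drawn; at them C5-N8 forms, C5-C7, N8-O9 and C6-O2 break, and C7-O2 and O9-C6 each rise to a double bond. The labelled atoms bear 0.34 e more charge, whatever its sign, at the transition state than at the reactant end of the path. Of every 100 steps computed alike whose labelled atoms bear over 0.10 e more charge, signs aside, at the transition state, acetonitrile in the conductor-like model lowers the barrier in 62, leaves it about the same in 21 and raises it in 17: this step is one of the 62 with the lower barrier; in SMD acetonitrile lowers this step's barrier.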